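What sits at the reacting atoms as drawn? In `C=C(C)C(N)[C:7](O)=[O:9].[H][H]>>C=C(C)C(N)[CH:7](O)[OH:9]`, the reacting carbon C7 is the carboxyl carbon of an amino acid. It carries a hydroxyl group, the doubly bonded oxygen O9 and a neighbouring carbon, and that neighbour bears an amino group, a hydrogen and an isopropenyl group. The hydroxyl oxygen on C7 carries its own hydrogen, while O9 is bonded to C7 alone. The partner is the hydrogen molecule, in which Ha is bonded to Hb and to nothing else.

What kind of step is this? This step is classed by the bonds that change in it: a carbon-hydrogen bond forms, a hydrogen-oxygen bond forms, a hydrogen-hydrogen bond breaks and a carbon-oxygen double bond becomes a single bond; the other members are steps that start from two molecules, taken from a public data set and computed anew, that share this pattern. The class takes in which changing bonds share an atom and leaves out all else in a structure; in size the members go up to 9 non-hydrogen atoms.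

Which atoms do the changes join? Two molecules enter and one leaves. Ha-Hb breaks, and its two hydrogens end on different atoms of the carboxyl group. C7-Hb forms at the carboxyl carbon. O9-Ha forms at the oxygen. C7-O9 drops to a single bond.

What shape do the reacting atoms take at the saddle point? There, C7, O9, Ha and Hb form a ring of four atoms.

What is new in the product? In `C=C(C)C(N)[CH:7](O)[OH:9]`, C7 bears the new hydrogen Hb and two hydroxyl groups, one of them O9 with Ha.

In this class two molecules meet at the saddle point; level, geometries and harmonic frequencies: B3LYP-D3(BJ)/def2-SVP; ideal gases, 298.15 K, 1 atm each; barriers count from the separated molecules. Zero-point energy, thermal enthalpy and entropy all change on the way up; the first two changes, and minus the temperature times the third, make the electronic barrier a free energy of activation. This step's barrier is 66.9 kcal/mol in electronic energy and 76.1 kcal/mol in free energy: a correction of +9.2 kcal/mol. At the saddle point the two partners travel and tumble as one body; the free motion that is lost shows in the entropy term, +9.4 kcal/mol by itself. The class is counted over 44 steps: their median correction is +8.9 kcal/mol, and four in five of them fall between +8.0 kcal/mol and +10.2 kcal/mol; the step told here lies inside that range. On a further step of the class add 8.9 kcal/mol to the electronic barrier and keep a margin of 1.3 kcal/mol: that held in at least four of five counted steps. On this step the rule predicts 75.8 kcal/mol, the calculation finds 76.1 kcal/mol, 0.3 kcal/mol away, inside the margin.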